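`C[C@@H:3]1[N:5]=[N:6][CH2:4][CH:8]=[C:7]1C1CC1>>C/[CH:3]=[C:7](\C1CC1)[CH:8]=[CH2:4].[N:5]#[N:6]`

`C[C@@H:3]1[N:5]=[N:6][CH2:4][CH:8]=[C:7]1Cl>>C/[CH:3]=[C:7](\Cl)[CH:8]=[CH2:4].[N:5]#[N:6]`

The two reactions drawn here belong to one class: read from left to right, each is a retro-Diels-Alder loss of dinitrogen from a 3,6-dihydropyridazine to a diene.

Same in the cyclopropyl member and the chloro member: the reactant is a six-membered ring with two neighbouring nitrogens joined by a double bond, one carbon-carbon double bond, and a methyl group on a ring carbon. Going round the ring: C3 carries the methyl group and one hydrogen, then come N5, N6, the methylene C4, C8 with its hydrogen, and C7, which closes back onto C3. N5-N6 and C7-C8 are the double bonds as drawn. Also the same in both: C3-N5 and C4-N6 break, and no new bond forms between atoms that were unconnected. N5-N6 rises to a triple bond, C3-C7 rises to a double bond, C8-C4 rises to a double bond, and C7-C8 drops to a single bond. The one change is the group on C7: the cyclopropyl member has a cyclopropyl ring there, the chloro member a chlorine atom. C7 neither gains nor loses a bond partner, and it stands next to C3, which loses N5. Products in each: dinitrogen from N5 and N6, and an open-chain diene with C4, C8, C7 and C3 as its chain, the methyl group on C3 and the member's own group on C7.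

Gaps of 1.0 kcal/mol or less are left uncalled; one set of geometries, from B3LYP-D3(BJ)/def2-SVP, serves both kinds of energy, and the harmonic frequencies come from there too; every barrier below is computed at B3LYP-D3(BJ)/def2-SVP in the gas phase; the two barriers have the same kind of zero: the reactant at its lowest located minimum; a free energy here means 298.15 K and an ideal gas at 1 atm for every molecule. In electronic energy the calculation gives 9.8 kcal/mol for the cyclopropyl member and 8.3 kcal/mol for the chloro member; between the two lies a gap of 1.5 kcal/mol, the chloro member being the lower. In free energy the barrier is 7.5 kcal/mol for the cyclopropyl member and 6.4 kcal/mol for the chloro member; the gap is 1.1 kcal/mol, and the lower barrier is the chloro member's. Going from electronic energy to free energy, the barrier of the cyclopropyl member moves by -2.3 kcal/mol, that of the chloro member by -1.9 kcal/mol: the gap (the chloro member's barrier less the cyclopropyl member's) goes from -1.5 kcal/mol to -1.1 kcal/mol and so moves by 0.4 kcal/mol. With 315 pairs of 253 reactions of this class counted, by size, the median move is 1.8 kcal/mol for a barrier and 0.4 kcal/mol for a gap, and eight gaps of ten move by 0.7 kcal/mol or less; taken over the 144 pairs whose gap is called in electronic energy: the same order in free energy in 120, the other order in none, too close to call in 24; the class's count takes in this pair too. Where a further pair of the class comes in, take the gap in electronic energy as the estimate of the gap in free energy, usually to within 0.7 kcal/mol; a barrier by itself moves by 1.8 kcal/mol in the median, at least twice as far as a gap (0.4 kcal/mol); none of these numbers says how accurate the harmonic treatment is. The gap of this pair moves by 0.4 kcal/mol, which lies within the 0.7 kcal/mol that covers eight cases of ten; the pair's order holds: the chloro member has the lower barrier in electronic energy and in free energy.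

How often such an estimate holds was counted on some computed cases of the class; for further cases it may hold less often.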